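Study notes, starting from the drawing and the groups at the reacting atoms: `CCC(=O)[C:10](/[CH:2]=[CH:9]\[CH:5]=[CH2:7])=[C:1]=[O:6]>>CCC(=O)[C:10]1=[CH:2][CH:9]=[CH:5][CH2:7][C:1]1=[O:6]`.

As drawn, from left to right, this step is a six-electron ring closure of a dienylketene to a cyclohexa-2,4-dienone.

Left side, `[CH2:7]=[CH:5]/[CH:9]=[CH:2]\[C:10](=[C:1]=[O:6])C(=O)CC`: C1 is the ketene carbon, doubly bonded to O6 on one side and to C10 on the other. C10 carries a propanoyl group, a ketone carbonyl with an ethyl tail, and the dienyl chain starts next to it at C2. Along that chain C2-C9 is drawn double, with C10 and C5 on the same side of it, C9-C5 is drawn single, and C5-C7 is drawn double, with C7 as the methylene end.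

Right side, `CCC(=O)C1=CC=CCC1=O`: one carbocycle of six ring atoms, with a ring ketone and a propanoyl group on the neighbouring ring carbon.

New on the product side is one bond, C1-C7, which joins the ketene carbon to the methylene end and closes the ring. No bond breaks. C1-C10 drops to a single bond, C2-C9 drops to a single bond, and C5-C7 drops to a single bond. C10-C2 rises to a double bond, and C9-C5 rises to a double bond. In the product, the propanoyl carbonyl and the ring carbonyl at C1 are both attached to C10.

In this class one molecule becomes another; each reaction energy is the difference between the reactant and the product, each at its lowest located minimum: what the product side has, less what the reactant side has; the geometries, the harmonic frequencies and the energies all come from one level, B3LYP-D3(BJ)/def2-SVP in the gas phase; 298.15 K, every species an ideal gas at 1 atm. For this step the calculation gives a reaction energy of -23.3 kcal/mol in electronic energy and of -20.0 kcal/mol in free energy: its correction is +3.3 kcal/mol. This correction is made of +0.7 kcal/mol in zero-point energy and thermal enthalpy and +2.6 kcal/mol in the entropy term. Across all classes, over 14,077 computed steps in which one molecule becomes another (none larger than 26 non-hydrogen atoms), around a median of 0.0 kcal/mol, four in five of the corrections lie from -1.7 kcal/mol to +2.8 kcal/mol; a step of an unknown class can go by its electronic reaction energy alone, give or take 2.8 kcal/mol. Counting this class alone, 127 steps give a median correction of +3.4 kcal/mol, four in five between +2.6 kcal/mol and +4.3 kcal/mol; the step told here stands inside that range. The finer rule puts the reaction energy in free energy of a further step of the class at its electronic reaction energy plus 3.4 kcal/mol, margin 0.9 kcal/mol, as far as that range reaches from the median; such a margin covers the correction alone and says nothing of how accurate either reaction energy is. On this step the coarser rule adds nothing: -23.3 kcal/mol against -20.0 kcal/mol computed, 3.3 kcal/mol apart, outside the coarser rule's margin of 2.8 kcal/mol. The class's rule yields -23.3 kcal/mol plus 3.4 kcal/mol, that is -19.9 kcal/mol, and leaves 0.1 kcal/mol to the computed -20.0 kcal/mol: inside the class's margin of 0.9 kcal/mol; of the two the class's rule lands nearer.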